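How high is the barrier when this ring starts to move? Start with the drawing, and read it atom by atom.

`[CH2:6](CNc1nc2ccccc2c(N)n1)[C@@H:1]1[CH2:2][CH2:3][C@H:8]([CH2:7][CH2:4]1)[CH2:5]NS(=O)(c1cccc2c1cccc2)=O`

The moving part is the ring C1-C4-C7-C8-C3-C2, all carbon, closed by the bond C2-C1. The motion is a cyclohexane ring moving out of its chair. Walk round it and C8 turns up directly across from C1, with C4 and C7 on one side and C2 and C3 on the other. C1 carries C6, the start of an ethyl link whose far carbon bears a nitrogen joined to an aminoquinazoline. C8 carries C5, a methylene whose nitrogen leads to a sulfonyl group and a naphthalene. The ring atoms C2, C3, C4 and C7 hold hydrogens alone. In the chair, C6 on C1 is equatorial and C5 on C8 is equatorial. A note on the method before the forecast. Energies and coordinates were taken from OrbMol v2, which is a neural network potential.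

The forecaster took the opposite arms as trans and both equatorial, the most comfortable arrangement, with neither arm suffering axial crowding at the start, and put the cost near that of bare cyclohexane, where torsional strain dominates as ring bonds are forced towards eclipsing. At the barrier, the forecaster pictured part of the ring flattening into a half-chair-like shape, with a run of adjacent atoms lying almost in a common plane. The substituted carbons were only singly branched, which suggested little added strain, and the path could place the flattened region away from any bad contact between C6 and C5. In the twist-boat, the forecaster let the arms sit roughly pseudo-equatorial on the outer sites of the twist, clear of flagpole contact, and expected only a minor penalty from somewhat worse gauche contacts around C1 and C8. The long arms, the sulfonamide with its naphthalene beyond C5 and the aminoquinazoline beyond the linker at C6, lay far from the ring and were expected simply to follow it. Folding or hydrogen bonding between them in the gas phase could have shifted the energy somewhat, but the forecaster judged this minor if they kept their starting arrangement. On that reasoning the forecaster committed to figures for the barrier and for the twist-boat, both built on the bare ring.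

Those are the reasons on the table; here is the calculation, taken point by point along the path, from the chair through the transition state to the twist-boat. A chair lies at the start and a twist-boat at the end. Numbers mean gas-phase electronic energy, counted from the first minimum. The climb from the chair passes over a barrier of 8.7 kcal/mol. The path was traced from one initial conformer. The guess of 11.0 kcal/mol for the barrier proved 2.3 kcal/mol too high. The end lies 4.0 kcal/mol above the start. On end minus start the forecaster said 6.2 kcal/mol, which is 2.2 kcal/mol too high. The step also carries a return barrier of 4.7 kcal/mol. The potential was fitted to ωB97M-V with def2-TZVPD. The total pucker of the ring reads 0.59 Å in the transition state, against 0.57 Å in the chair and 0.78 Å in the twist-boat. The inverted chair lies beyond this step and was not computed.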